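Which bonds does the step `CC(=O)[C@H:4]([CH2:5]c1ccccc1)[O:3][CH:7]=[O:8]>>CC(=O)/[CH:4]=[CH:5]/c1ccccc1.[O:3]=[CH:7][OH:8]` make and break, and between which named atoms?

The step drawn here, read from left to right, is an ester pyrolysis (syn elimination of an acid from a carboxylic or carbonic ester).

One bond is made, H5-O8, and two are broken, H5-C5 and C4-O3. The reactant `CC(=O)[C@H:4]([CH2:5]c1ccccc1)[O:3][CH:7]=[O:8]` is a ketone and a formate ester: an acetyl group stands on C4, which also bears one hydrogen, the ester oxygen O3 and the carbon C5, and C4 is a stereocentre as drawn. O3 links C4 to the formyl carbon C7, which carries the carbonyl oxygen O8 and one hydrogen. C5 is a methylene carbon with a phenyl group and two hydrogens, one of them named H5. H5 passes from C5 to O8, and O3 leaves C4. C5-C4 rises to a double bond, which gives the product `CC(=O)/[CH:4]=[CH:5]/c1ccccc1`, an enone with the acetyl group on C4 and the phenyl group on C5, drawn trans across that double bond. O3-C7 rises to a double bond and C7-O8 drops to a single bond, which gives the second product `[O:3]=[CH:7][OH:8]`, formic acid, with O3 as its carbonyl oxygen and the former H5 on O8. At the transition state the reacting atoms form a ring of six atoms.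

The two levels differ in how the energy is computed, not in the structures: the geometries are those of B3LYP-D3(BJ)/def2-SVP; electronic energies in the gas phase are used throughout; reaction energies are differences between the separate, relaxed molecules of the two sides. This step's reaction energy reads 13.8 kcal/mol at B3LYP-D3(BJ)/def2-SVP and 8.4 kcal/mol at B3LYP-D3(BJ)/def2-TZVP: the reaction energy shifts by -5.4 kcal/mol. In this class, with 220 steps counted, the median shift is -5.3 kcal/mol and eight of ten fall between -6.3 kcal/mol and -4.7 kcal/mol; this step, one of those counted, lies inside that span. Given a further step of the class, take 5.3 kcal/mol off the value at B3LYP-D3(BJ)/def2-SVP, and the result estimates that step's reaction energy at B3LYP-D3(BJ)/def2-TZVP, usually to within 1.0 kcal/mol, as far as that span reaches from the median; that margin is on the change of level alone. Applied to this step, the rule turns 13.8 kcal/mol into 8.5 kcal/mol (less 5.3 kcal/mol); the calculation at B3LYP-D3(BJ)/def2-TZVP has 8.4 kcal/mol, a gap of 0.1 kcal/mol, inside the margin.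

How often such an estimate holds was counted on some computed cases of the class; for further cases it may hold less often.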